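`COC[NH2+:7][BH3-:1].C[C:9](c1ccoc1)=[O:8]`

Two molecules stand on the left of the drawn reaction, one with a methoxymethyl group on nitrogen N7, the other with a methyl group and a furan ring on carbonyl carbon C9: `COC[NH2+:7][BH3-:1].C[C:9](c1ccoc1)=[O:8]>>COC[NH:7][BH2:1].C[C@H:9](c1ccoc1)[OH:8]`. As drawn, from left to right, this step is a transfer of two hydrogens from an amine borane to a carbonyl group. N7 carries a formal positive charge and bears H7, a second hydrogen and the methoxymethyl group. Its neighbour B1 carries a formal negative charge and bears H1 and two further hydrogens. In the ketone, C9 is double-bonded to O8, and neither of these two atoms bears a hydrogen. H1 passes from B1 to C9, and H7 passes from N7 to O8. B1-H1 and H7-N7 break, H1-C9 and H7-O8 form, and C9-O8 drops to a single bond. The new alcohol has a stereocentre at C9, which now bears the former H1, and a hydroxyl group made up of O8 and the former H7. The boron product is neutral as drawn, with one hydrogen on N7 and two on B1. The two barriers told here count from the separated molecules; in this class two molecules meet at the saddle point; all at B3LYP-D3(BJ)/def2-SVP in the gas phase, the geometries and harmonic frequencies too. A barrier with zero-point energy is the electronic barrier plus the change in the energy that vibrations retain at absolute zero. With zero-point energy the barrier of this step reads 2.2 kcal/mol, in electronic energy 3.2 kcal/mol: they differ by the correction, -1.0 kcal/mol. -1.1 kcal/mol is the median correction over 45 of the class's steps, and -1.4 kcal/mol to -0.5 kcal/mol holds four in five of them; the step told here lies inside that range. The class's lesson for a further step: electronic barrier less 1.1 kcal/mol for the barrier with zero-point energy; a margin of 0.6 kcal/mol covered at least four in five counted steps. Applied here the rule yields 2.1 kcal/mol, the calculation 2.2 kcal/mol; that leaves 0.1 kcal/mol, which is inside the margin.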